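Let us start with what is drawn on the board, `CO/[CH:7]=[CH:3]/[O:4][CH2:1]/[CH:9]=[CH:2]\C`. C7 carries a methoxy group and sits at one end of the vinyl ether; its neighbour C3 is bonded to O4. O4 is linked to the methylene C1, then come C9 and C2, and C2 bears a methyl group. To reach `CO[C@H:7]([C@@H:2](C)[CH:9]=[CH2:1])[CH:3]=[O:4]`, C7-C2 forms and O4-C1 breaks. C3-O4 rises to a double bond, and C1-C9 rises to a double bond. C7-C3 drops to a single bond, and C9-C2 drops to a single bond. The reacting atoms form a ring of six atoms at the transition state, and its shape is a boat.

What would one say about the height of the climb with only these structures in hand? The forecaster reasoned that the methoxy group on C7 would bring the barrier somewhat under that of the unsubstituted parent. It expected the boat shape to cost extra against a chair, so that the two effects should roughly cancel. For the reaction energy, the forecaster argued that the new aldehyde should outweigh everything else. It thought that trading an internal alkene for a terminal one would temper the gain.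

Now we need a convention for our energies: unless something else is named, an energy here is an electronic energy at ωB97M-V/def2-TZVP on geometries from B3LYP-D3(BJ)/def2-SVP in the gas phase, and a barrier is counted from the reactant at its lowest located minimum. For this saddle point the calculation finds a barrier in electronic energy above the reactant at its lowest located minimum at ωB97M-V/def2-TZVP//B3LYP-D3(BJ)/def2-SVP in the gas phase that comes to 35.5 kcal/mol. On the height of that climb, the blind forecast of 31.0 kcal/mol for the barrier in electronic energy above the reactant at its lowest located minimum at ωB97M-V/def2-TZVP//B3LYP-D3(BJ)/def2-SVP in the gas phase was 4.5 kcal/mol too low. The blind forecast of -15.0 kcal/mol for the reaction energy in electronic energy between the separate, relaxed molecules of the two sides at ωB97M-V/def2-TZVP//B3LYP-D3(BJ)/def2-SVP in the gas phase was 4.0 kcal/mol too high.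

We then walk through the kinds of energy. With vibrations at their ground level, going from electronic energy to electronic energy with zero-point energy at B3LYP-D3(BJ)/def2-SVP in the gas phase lowers the barrier, counted from the reactant at its lowest located minimum, by 1.8 kcal/mol. One kind further, going from electronic energy to enthalpy at B3LYP-D3(BJ)/def2-SVP in the gas phase lowers the barrier, counted from the reactant at its lowest located minimum, by 2.1 kcal/mol. With the harmonic thermal terms complete, going from electronic energy to free energy (harmonic, 1 atm) at B3LYP-D3(BJ)/def2-SVP in the gas phase moves the barrier, counted from the reactant at its lowest located minimum, by 0.8 kcal/mol, which counts as about the same. If the low modes are handled differently, going from electronic energy to free energy (low modes after Grimme, 1 atm) at B3LYP-D3(BJ)/def2-SVP in the gas phase lowers the barrier, counted from the reactant at its lowest located minimum, by 1.1 kcal/mol. The standard state of a free energy for a dissolved species is a fixed reference concentration in place of a fixed reference pressure of the gas. Quoted on that concentration basis, our saddle point has a barrier in free energy (harmonic, 1 M) above the reactant at its lowest located minimum at ωB97M-V/def2-TZVP//B3LYP-D3(BJ)/def2-SVP in the gas phase that comes to 34.7 kcal/mol.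

There remains the question of where the count begins. Following the path back from the saddle point to the minimum where it ends, we get a barrier in electronic energy above the minimum at the reactant end of the path at ωB97M-V/def2-TZVP//B3LYP-D3(BJ)/def2-SVP in the gas phase that comes to 34.5 kcal/mol.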